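Question: how do the bonds of `CCC#[N+][O-]` and `C/C=C/C=O` change along the path of their addition to `CCC1=NO[C@H](C=O)[C@H]1C`, where does the transition state lie, and how high is the barrier?

At the reactant end there are two separate molecules. The one, `CC[C:2]#[N+:8][O-:5]`, carries an ethyl group on C2; C2 is drawn with a triple bond to N8, which bears a positive formal charge, and N8 is bonded to O5, which bears a negative formal charge. The other, `C/[CH:6]=[CH:1]/C=O`, has a double bond between C6 and C1, with a methyl group on C6 and the aldehyde group on C1. The whole change is `CC[C:2]#[N+:8][O-:5].C/[CH:6]=[CH:1]/C=O>>CC[C:2]1=[N:8][O:5][C@H:1](C=O)[C@H:6]1C`.

Reading reactants against product gives the list of changes. C2-C6 forms and O5-C1 forms. The bond C2-N8 drops to a double bond, and C6-C1 drops to a single bond. The product holds a ring of five atoms: C2, N8, O5, C1 and C6. The aldehyde group stays on C1, next to the ring oxygen, and the methyl group stays on C6, next to the carbon with the ethyl group.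

Three things are open. Do the two new bonds close in one stage, and does one of them run ahead of the other? Where on the path does the transition state come? How high is the barrier?

Two conventions come in here. In what follows, bond orders are Wiberg bond orders in the IAO basis. Further, energies are given in electronic energy at B3LYP-D3(BJ)/def2-SVP in the gas phase, unless something else is named, and a barrier is counted from the complex of the two partners.

The place to look at the start of the stretch is the pair of gaps between the two molecules, from C2 to C6 and from O5 to C1. In the calculation, 1% into the stretch of the path in which the bonds change, the electronic energy at B3LYP-D3(BJ)/def2-SVP in the gas phase stands at 7.8 kcal/mol above the complex of the two partners; C2-C6 is 2.52 Å long (bond order 0.07), O5-C1 is 2.63 Å long (0.04).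

Next comes the top of the path. The reacting atoms make up a ring of five atoms at the saddle point, with the aldehyde carbonyl group s-cis to the reacting C6-C1 double bond, and the transition state comes at 31% of the stretch of the path in which the bonds change. By that measure, judged by how far the bond changes have come, the transition state is early. The climb to this point comes out as a barrier of 14.2 kcal/mol in electronic energy above the complex of the two partners at B3LYP-D3(BJ)/def2-SVP in the gas phase. On the same geometry, a second method yields a barrier of 17.4 kcal/mol in electronic energy above the complex of the two partners at ωB97M-V/def2-TZVP//B3LYP-D3(BJ)/def2-SVP in the gas phase.

What of the sequence of the two closures? The computed profile has no intermediate: the path runs in one stage. As for the two new bonds, along the path O5-C1 lags behind C2-C6.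

What remains is the product end of the stretch, where the thing to inspect is again the same two contacts of the ring. There, 96% into the stretch of the path in which the bonds change, the electronic energy at B3LYP-D3(BJ)/def2-SVP in the gas phase stands at 21.6 kcal/mol below the complex of the two partners; C2-C6 is 1.53 Å long (bond order 0.95), O5-C1 is 1.62 Å long (0.82).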